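The bonds to be made in `C/[N+:1]([CH2-:4])=[CH:5]\[C:2](C)=O.CC[C:3]#[C:7]C>>CC[C:3]1=[C:7](C)[CH2:4][N:1](C)[C@@H:5]1[C:2](C)=O` are C5-C3 and C4-C7. As drawn, from left to right, this step is a 1,3-dipolar cycloaddition of an azomethine ylide to an alkyne. The ylide has its three reacting atoms in C4, N1 and C5: C4 is a methylene end with a formal negative charge, N1 bears a methyl group and a formal positive charge, and C5, joined to N1 by a double bond, carries one hydrogen and an acetyl group attached through C2. In the alkyne, C3 and C7 are the triple-bonded carbons, with an ethyl group on C3 and a methyl group on C7. C5 bonds to the ethyl-bearing C3, and C4 bonds to the methyl-bearing C7. No bond has to be broken. C3-C7 drops to a double bond, and the carbon-nitrogen double bond at C5 is a single bond in the product, where N1 and C4 carry no formal charge. The product ring has five members: C3, C7, C4, N1 and C5. In that ring, C5 is a stereocentre, with hydrogen, the acetyl group, N1 and C3 as its four different substituents, and the drawing gives it one configuration. As its zero a barrier has the separated molecules; no structure was relaxed in a solvent model: each such model acts on the gas-phase geometries as they are; the barriers told here are electronic energies, all at B3LYP-D3(BJ)/def2-SVP. This step has a barrier of 4.3 kcal/mol in the gas phase and one of 5.8 kcal/mol in a conductor-like polarizable continuum model of toluene: the change of medium shifts the barrier by +1.5 kcal/mol. Across the 142 steps counted in this class, the barrier shifts by a median of +1.4 kcal/mol, in eight of ten steps by +1.0 kcal/mol to +1.7 kcal/mol; this step is one of the counted; it lies within that span. As for a further step of this class, the estimate of the barrier in the conductor-like model of toluene is the value in the gas phase plus 1.4 kcal/mol, the margin being 0.4 kcal/mol, the farthest that the span runs from its median; the margin speaks of the shift alone and leaves open whether the continuum model is right. With this step's own numbers the rule reads 4.3 kcal/mol plus 1.4 kcal/mol, or 5.7 kcal/mol; in the conductor-like model of toluene the calculation finds 5.8 kcal/mol, and that leaves 0.1 kcal/mol, inside the margin; had nothing been added, 1.5 kcal/mol would lie between the two.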